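Question: for the hydrogen shift `COC(=O)N[C@H:1]1[CH:4]=[CH:5][CH:2]=[CH:3]1>>COC(=O)N[C:1]1=[CH:4][CH:5]=[CH:2][CH2:3]1`, what would be foreseen from the structures alone for the barrier, for the two partial bonds to H1 and for the position of the transition state, and what does the calculation give on each point?

The forecaster thought at once of a thermal hydrogen shift around a cyclopentadiene ring. The drawn structures give the frame for that thought. In the reactant `COC(=O)N[CH:1]1[CH:4]=[CH:5][CH:2]=[CH:3]1` the five-membered ring has one saturated carbon, C1. That carbon carries H1 and the nitrogen of the carbamate group. The other four ring carbons make up the conjugated diene, and C3 is a ring neighbour of C1 and one end of that diene. In the product `COC(=O)N[C:1]1=[CH:4][CH:5]=[CH:2][CH2:3]1` the hydrogen stands on C3, and C1 has become a diene carbon that still bears the nitrogen. H1-C1 breaks and H1-C3 forms. Around the ring, C1-C4 rises to a double bond and C5-C2 rises to a double bond. C4-C5 drops to a single bond and C2-C3 drops to a single bond.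

The forecaster pictured the hydrogen bridging C1 and C3 while the double bonds move on by one position. It reasoned that no intermediate and no separation of charge would come in. The forecaster argued that the ring keeps the reacting atoms close, so the hydrogen should sit roughly midway between its two carbons. Both partial bonds were expected to be stretched beyond an ordinary carbon-hydrogen bond. In an unsubstituted ring the two lengths would come out nearly equal, the forecaster thought. The carbamate nitrogen on C1 was expected to break that symmetry. The forecaster reasoned that the nitrogen lone pair stands apart from the diene in the reactant, and that it would conjugate with the diene in the product. The product should therefore be the more stable end. The forecaster assumed that the lone pair would also support C1 as its hydrogen leaves. From both effects it expected a barrier below that of the bare hydrocarbon. The breaking bond was guessed to be slightly shorter than the forming one. For the position of the saddle point, the forecaster concluded that it would be central.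

Now the computed geometry, beginning with the bond that forms. The optimised saddle point has an H1-C3 distance of 1.33 Å at the transition state. On this length, the forecast of 1.42 Å for H1-C3 came out 0.09 Å too long, which counts as a hit. The bond that breaks starts from an H1-C1 distance of 1.11 Å at the reactant end of the path and reaches an H1-C1 distance of 1.31 Å at the transition state. The forecast of 1.34 Å for H1-C1 came out 0.03 Å too long, which counts as a hit. The vibration that carries the system over the saddle point has a single imaginary frequency of 1190i cm-1, and in it H1-C3 makes up 52% of the stretching of the two forming and breaking bonds in the imaginary mode.

How far have the bonds come at that point? A word on the measures is needed here: the bond orders are of Wiberg's kind, in the IAO basis and the charges are IAO charges, at B3LYP-D3(BJ)/def2-SVP. For the two bonds to the hydrogen the analysis yields an H1-C3 bond order of 0.42 at the transition state and an H1-C1 bond order of 0.43. In the ring skeleton it finds a C1-C4 bond order of 1.33 and a C4-C5 bond order of 1.46. Expressed as progress, the two forming and breaking bonds have made 48% of their change in bond order on average. The analysis of the changing bonds also yields a synchronicity of 0.93 at the transition state, and along the path the bonds change in one stage. As to where the saddle point lies between the two ends, the blind forecast that the transition state would be central holds: the saddle point is central.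

How high is the climb? The convention comes before the value: energies are given in electronic energy at ωB97X-D/def2-TZVP//B3LYP-D3(BJ)/def2-SVP in the gas phase, unless something else is named, and a barrier is counted from the minimum at the reactant end of the path. The two ends of the path are separated by a -7.3 kcal/mol reaction energy in electronic energy between the minima at the two ends of the path at ωB97X-D/def2-TZVP//B3LYP-D3(BJ)/def2-SVP in the gas phase. For the shift of H1 the calculation gives a barrier of 25.6 kcal/mol in electronic energy above the minimum at the reactant end of the path at ωB97X-D/def2-TZVP//B3LYP-D3(BJ)/def2-SVP in the gas phase. Set against that value, the blind forecast of 23.0 kcal/mol for the barrier in electronic energy above the minimum at the reactant end of the path at ωB97X-D/def2-TZVP//B3LYP-D3(BJ)/def2-SVP in the gas phase came out 2.6 kcal/mol too low.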